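`C[CH:6]=[N+:9]=[N-:7].C[C:2]#[C:8]C(F)(F)F>>C[C@H:6]1[N:9]=[N:7][C:8](C(F)(F)F)=[C:2]1C`

`C[CH:6]=[N+:9]=[N-:7].COC[C:8]#[C:2]C>>COC[C:8]1=[C:2](C)[C@H:6](C)[N:9]=[N:7]1`

The two reactions shown share their class: either one, taken from left to right as drawn, is a 1,3-dipolar cycloaddition of a diazo compound to an alkyne.

Same in both reactions: the left-hand side has the diazo compound `C[CH:6]=[N+:9]=[N-:7]`, a chain C6, N9, N7 with a methyl group on C6, plus an alkyne whose triple bond runs C2-C8, with a methyl group on C2. In the trifluoromethyl member that alkyne is `C[C:2]#[C:8]C(F)(F)F`; in the methoxymethyl member it is `C[C:2]#[C:8]COC`. Each right-hand side is one molecule with a ring of five atoms, C6, N9, N7, C8 and C2: `C[C:2]1=[C:8](C(F)(F)F)[N:7]=[N:9][C@@H:6]1C` for the trifluoromethyl member, `COC[C:8]1=[C:2](C)[C@H:6](C)[N:9]=[N:7]1` for the methoxymethyl member. Two bonds are new on the right in both members: C6-C2 and N7-C8. C6-N9 drops to a single bond, and C2-C8, triple on the left, is a double bond on the right. The formal charges on N9 and N7 are gone. The one changed group is the one on C8, and C8 is itself an atom whose bonds change. On the left the group sits on that alkyne carbon; on the right it sits on the same atom, now a ring carbon bonded to N7. In the trifluoromethyl member, the atom attached to C8 is a carbon carrying three fluorines; in the methoxymethyl member, it is a methylene carbon carrying the methoxy oxygen.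

Gas phase and electronic energy are common to the four reaction energies; structures are not part of the comparison: reactants and products are those optimised at B3LYP-D3(BJ)/def2-SVP for both levels; reaction energies are ranked with their signs, the more negative being the lower, and not ranked at 1.0 kcal/mol or less apart; for both members the reaction energy is taken between the separate, relaxed molecules of the two sides, right-hand side less left-hand side.

Taken at M06-2X/def2-TZVP, the reaction energy is -55.3 kcal/mol in the trifluoromethyl member's case and -53.4 kcal/mol in the methoxymethyl member's; the trifluoromethyl member's reaction energy is the lower of the two, by 1.9 kcal/mol.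

The reaction energies at ωB97M-V/def2-TZVP are -60.2 kcal/mol (the trifluoromethyl member) and -58.9 kcal/mol (the methoxymethyl member): a difference of 1.3 kcal/mol, and the trifluoromethyl member lies lower.

The difference, the methoxymethyl member's reaction energy less the trifluoromethyl member's, is itself a reaction energy: that of a formal exchange, the methoxymethyl member's reaction run forwards and the trifluoromethyl member's run backwards.

The shifts from M06-2X/def2-TZVP to ωB97M-V/def2-TZVP are -4.9 kcal/mol (the trifluoromethyl member) and -5.5 kcal/mol (the methoxymethyl member); the difference reads +1.9 kcal/mol at M06-2X/def2-TZVP and +1.3 kcal/mol at ωB97M-V/def2-TZVP and so changes by 0.6 kcal/mol.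

For 566 counted pairs from 491 reactions of the class, the median sizes are 5.2 kcal/mol for the shift of a reaction energy and 0.4 kcal/mol for the change of a difference; in eight pairs out of ten the change stays at 0.7 kcal/mol or less; ranking is possible at M06-2X/def2-TZVP for 446 pairs: at ωB97M-V/def2-TZVP the ranking comes out the same in 436, opposite in none, too close to call in 10; this pair is one of the pairs counted for the class.

In the case of one more pair from this class, the difference at M06-2X/def2-TZVP serves as the estimate at ωB97M-V/def2-TZVP, to within 0.7 kcal/mol eight times out of ten; in 436 of the 446 ranked pairs the lower member stays the same; single reaction energies are shifted at least twice as much, 5.2 kcal/mol against 0.4 kcal/mol in the median; agreement between the two settings is counted; the accuracy of either level is a separate matter.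

This pair's own difference changes by 0.6 kcal/mol between the two settings, within the rule's 0.7 kcal/mol; the trifluoromethyl member stays the lower member, at M06-2X/def2-TZVP and at ωB97M-V/def2-TZVP.

How often such an estimate holds was counted on some computed cases of the class; for further cases it may hold less often.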